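`C[C@@H:7]1[CH:8]=[C:6](F)[CH2:9][S:1]1(=O)=O`

What distinguishes the two ways in which sulfur dioxide can leave the fluorinated ring, the one giving the E-alkene and the one giving the Z-alkene?

C7 carries a methyl group and one hydrogen and is bonded to S1 and C8. C8 carries one hydrogen and is joined by a double bond to C6, which carries the fluorine. C9 is a methylene end between C6 and S1, and S1 carries two oxygens. The molecule is a ring of five atoms. The two drawings, `C[C@@H:7]1[CH:8]=[C:6](F)[CH2:9][S:1]1(=O)=O` and `C[C@H:7]1[CH:8]=[C:6](F)[CH2:9][S:1]1(=O)=O`, differ in the configuration at C7 alone. They are mirror images, and either enantiomer can take either path.

Both paths change the same bonds. C7-S1 and C9-S1 break, C7-C8 rises to a double bond, C6-C9 rises to a double bond, and C8-C6 drops to a single bond. The E-alkene path, `C[C@@H:7]1[CH:8]=[C:6](F)[CH2:9][S:1]1(=O)=O>>C/[CH:7]=[CH:8]/[C:6](F)=[CH2:9].O=[S:1]=O`, puts the methyl group and C6 on opposite sides of C7-C8; the Z-alkene path, `C[C@H:7]1[CH:8]=[C:6](F)[CH2:9][S:1]1(=O)=O>>C/[CH:7]=[CH:8]\[C:6](F)=[CH2:9].O=[S:1]=O`, puts them on the same side.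

From the structures alone, one would expect both carbon-sulfur bonds to lengthen in a single concerted event. The forecaster mistakenly reasoned that the two ends of the forming diene would rotate in the same sense, whereas in thermal loss of sulfur dioxide from such a ring they rotate in opposite senses (disrotatory). The methyl group on C7 would swing outward on the way to the E-alkene and inward on the way to the Z-alkene. The forecaster argued that an inward methyl group would be pushed toward the inner hydrogen on C9. That push should raise the inward transition state, while an outward methyl group would meet nothing. The forecaster judged that the fluorine on C6 would act on both paths alike and cancel. The forecaster expected that the E-alkene path would have the lower barrier, and that a gap of its own estimate would separate the two.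

The level is ωB97M-V/def2-TZVP//B3LYP-D3(BJ)/def2-SVP in the gas phase and the energies are given in electronic energy, unless something else is named; a barrier is counted from the reactant at its lowest located minimum. On the ranking of the two paths, the blind forecast that the E-alkene path would have the lower barrier holds: the barrier in electronic energy above the reactant at its lowest located minimum at ωB97M-V/def2-TZVP//B3LYP-D3(BJ)/def2-SVP in the gas phase on the E-alkene path, 31.2 kcal/mol, is lower than that on the Z-alkene path, 36.2 kcal/mol. The blind forecast of 3.5 kcal/mol for the gap by which the E-alkene path would lie below the other, both barriers taken in electronic energy above the reactant at its lowest located minimum at ωB97M-V/def2-TZVP//B3LYP-D3(BJ)/def2-SVP in the gas phase, came out 1.5 kcal/mol too small, which counts as a hit.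

In the calculation, the E-alkene path is favoured over the Z-alkene path, of the paths computed, and the barrier in electronic energy above the reactant at its lowest located minimum at ωB97M-V/def2-TZVP//B3LYP-D3(BJ)/def2-SVP in the gas phase of the E-alkene path lies 5.0 kcal/mol below that of the Z-alkene path. The method that supplied the geometries gives a second pair of barriers. The barrier in electronic energy above the reactant at its lowest located minimum at B3LYP-D3(BJ)/def2-SVP in the gas phase on the E-alkene path, 18.2 kcal/mol, is lower than that on the Z-alkene path, 21.6 kcal/mol. On the product side, as computed, the reaction energy in electronic energy between the separate, relaxed molecules of the two sides at ωB97M-V/def2-TZVP//B3LYP-D3(BJ)/def2-SVP in the gas phase on the E-alkene path, 13.1 kcal/mol, is lower than that on the Z-alkene path, 15.7 kcal/mol.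

What do the two transition states share? Bond orders are Wiberg bond orders in the IAO basis, at B3LYP-D3(BJ)/def2-SVP. The transition state is central in both paths, and the two paths are about the same in the C7-S1 distance, the share of its change in bond order that C7-S1 has made and the share of its change in bond order that C9-S1 has made, all at the transition state.

In what do they differ? The optimised structures have lengths of 2.41 Å for C7-S1 and 2.17 Å for C9-S1 at the E-alkene transition state and lengths of 2.43 Å for C7-S1 and 2.24 Å for C9-S1 at the Z-alkene transition state. Side by side, C9-S1 at the E-alkene transition state, 2.17 Å, is shorter than that bond at the Z-alkene transition state, 2.24 Å.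

Does the C9-S1 distance at the transition state go along with the barrier here?

In this pair the lower barrier in electronic energy above the reactant at its lowest located minimum at ωB97M-V/def2-TZVP//B3LYP-D3(BJ)/def2-SVP in the gas phase goes with the shorter C9-S1 distance at the transition state.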